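Look at what sits on the reacting atoms in `CC(=O)Oc1cccc([C:3]#[N+:5][S-:9])c1.Br[C:4]#[CH:6]>>CC(=O)Oc1cccc(-[c:3]2[n:5][s:9][cH:6][c:4]2Br)c1`. On the left you have a benzene ring with two groups on it, and they stand meta to each other: an ester group, joined to the ring through its oxygen, and a chain of three atoms. That chain starts at C3, which is bonded to the ring. A triple bond joins C3 to N5, and N5 carries S9. As drawn, N5 bears a formal plus charge and S9 a formal minus charge. And the second molecule? It is very plain: a triple bond C4-C6, with bromine on C4 and hydrogen on C6.

Now, which ends can meet? The chain has two ends, C3 and S9, and the second molecule offers two carbons, C4 and C6. A chain of three atoms and a unit of two atoms give a five-membered ring when their ends join, and the product as drawn has that ring. There are two ways to pair the ends. Which one do you see in the product? C3 joins C4, the carbon with the bromine, and S9 joins C6, the carbon with the hydrogen. Walk round the new ring and you meet C3, N5, S9, C6 and C4, in that order.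

How many bonds form? Two: C3-C4 and S9-C6. No bond breaks as drawn. What becomes of the two triple bonds? C3-N5 and C4-C6 both end as ring bonds of the product. No bond in the ester group changes. How high is the barrier to joining these ends?

Energies are electronic, at B3LYP-D3(BJ)/def2-SVP; the barrier is counted from the complex of the two partners; each number in a solvent rests on single points at the gas-phase geometries and is set against the gas phase; 0.5 kcal/mol or less counts as about the same. For this step the calculation finds a barrier of 15.8 kcal/mol in the gas phase. In the product as drawn, the bromine is still on C4 and the hydrogen is still on C6. The conductor-like model raises the barrier by 0.4 kcal/mol in acetonitrile and raises it by 0.1 kcal/mol in toluene: both count as about the same as in the gas phase. The benzene ring is still bonded to C3 in the product as drawn. SMD lowers the barrier by 0.1 kcal/mol in acetonitrile and raises it by 0.1 kcal/mol in toluene: both count as about the same as in the gas phase. Which of the two continuum models is used, the conductor-like one or SMD, moves the barrier by no more than 0.5 kcal/mol for either solvent. Charges are IAO charges. The labelled atoms as drawn are C3, the carbon that carries the benzene ring; N5, the nitrogen; S9, the sulfur; C4, the carbon with the bromine; and C6, the carbon with the hydrogen, and at them C3-C4 and S9-C6 form while the triple bonds C3-N5 and C4-C6 end as ring bonds. At the transition state the labelled atoms bear about as much charge, signs aside, as at the reactant end of the path. Of every 100 steps computed alike whose labelled atoms bear about as much charge, signs aside, at the transition state, acetonitrile in the conductor-like model lowers the barrier in 46, leaves it about the same in 36 and raises it in 18: this step is one of the 36 with about the same barrier; in SMD acetonitrile leaves this step's barrier about the same.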